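In this case the forecaster could see the structures, the two bonds that change and the question asked; it could see no number of the calculation. What it could not see was any energy or any geometry of the saddle point. The reaction as drawn is `[C@@H]1(C(=O)O)CCC[N:4](Cc2nnc(-c3ccc(cc3O)O)o2)C1.[CH3:9][Br:1]>>O=C(O)[C@@H]1CCC[N@+:4](Cc2nnc(-c3ccc(O)cc3O)o2)([CH3:9])C1.[Br-:1]`. The substrate holds a saturated six-membered ring with one nitrogen and a carboxylic acid group on a ring carbon. That nitrogen is N4, and it bears three carbon substituents. C9 is the methyl carbon of the bromomethane. N4-C9 forms and C9-Br1 breaks. In the product N4 bears four carbon substituents and a formal positive charge, and Br1 is bromide. The step is a halide displacement at carbon by a tertiary amine.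

The forecaster reasoned that two neutral partners would here become an ion pair, and that little but their internal attraction and nearby polar groups would stabilise the separated charge. The forecaster thought that the methylene carrying the electron-poor oxadiazole ring should weaken the lone pair on N4 and raise the barrier. It reasoned that the carboxylic acid and the polarisable aromatic framework should offer some stabilisation of the growing charges on N4 and Br1. The forecaster concluded that these effects would roughly balance. For the transition state it expected a late structure with a nearly planar methyl group. It expected C9-Br1 to be stretched beyond its normal length, and it expected N4-C9 to remain clearly longer than a finished ammonium bond.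

The calculation comes next. OrbMol v2 (a neural network potential) supplied both geometries and energies. As the convention for this case, the zero is the two partners' complex, with gas-phase free energy (1 atm, 298 K, low modes after Grimme), if nothing else is said. For this step the computation returns a 28.8 kcal/mol barrier. The blind forecast of 21.0 kcal/mol for the barrier came out 7.8 kcal/mol too low. The path began from a single initial conformer.

The geometry is the remaining question. GFN2-xTB provided both the charges and the Wiberg bond orders. Take the carbon-bromine bond. The bromomethane shows C9-Br1 at 1.94 Å at the reactant end, and the optimised saddle point shows C9-Br1 at 2.44 Å in the transition state. The forecast of 2.43 Å for C9-Br1 lay 0.01 Å too short. The same structure carries a bond order of 0.57 for C9-Br1 and N4-C9-Br1 at 175° at the saddle.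

On the nitrogen side, the product shows N4-C9 at 1.50 Å at the path's product end. The saddle point has a bond order of 0.37 for N4-C9 in the transition state, and its geometry gives N4-C9 of length 1.97 Å in the transition structure. The guess of 2.05 Å for N4-C9 was 0.08 Å too long. The potential aims to copy ωB97M-V/def2-TZVPD.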